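I take the step as drawn: `CO[c:1]1[cH:7][cH:2]oc(=O)[cH:9]1.C[C:5]#[C:6]C(F)(F)F>>CO[C:1]1=[CH:7][C@H:2]2OC(=O)[C@@H:9]1[C:5](C)=[C:6]2C(F)(F)F`. The forecaster thought of the ring as a four-carbon unit running from C2 through C7 and C1 to C9. It reasoned that the triple bond C5-C6 would be the two-atom partner. As drawn, from left to right, this step is a Diels-Alder reaction of a 2-pyrone with an alkyne. Partner A is `CO[c:1]1[cH:7][cH:2]oc(=O)[cH:9]1`, which bears C1, C2, C7 and C9, and partner B is `C[C:5]#[C:6]C(F)(F)F`, which bears C5 and C6.

I read the drawing next. Two bonds form, C9-C5 and C2-C6. The methoxy group sits on C1, and C1 is bonded to C9. The trifluoromethyl group sits on C6. The methyl group sits on C5. That is all the structures give me, so I follow the forecaster from here.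

The forecaster reasoned that the methoxy group would push electron density onto C9. It thought C9 would be the more nucleophilic end of the four-carbon unit. The forecaster argued that C5 would be the more electrophilic alkyne carbon because negative charge would be best placed on C6 next to the trifluoromethyl group. The methyl group on C5 was thought to work mildly against this. The forecaster concluded that C9 with C5 would be the best match. C9-C5 should then be considerably more advanced than C2-C6 at the transition state. The forecaster expected a shorter C9-C5 distance and a longer C2-C6 distance. The forecaster pictured one bond well developed and the other just beginning, and it concluded that the transition state would be central.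

For the barrier, the forecaster argued that an alkyne would be a reluctant partner because its new bonds must form out of a linear framework. It reasoned that the ring would have to pay for lost stabilisation. It thought the substituents would lower the gap between the frontier orbitals. The forecaster judged the barrier to be a balance of these costs and that gain.

Now I open the calculation. The path runs in one stage. I go to the saddle point and take one new bond at a time. The optimised structure has C9-C5 measuring 2.32 Å at the transition state. The forecast of 2.15 Å for C9-C5 is 0.17 Å shorter than the calculated value. The other forming bond comes out with C2-C6 measuring 2.16 Å. The forecast of 2.45 Å for C2-C6 is 0.29 Å longer than the calculated value. For scale I look at the finished bonds: C9-C5 measuring 1.53 Å at the product end of the path and C2-C6 measuring 1.53 Å.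

Next I want a position on the path, so I turn to bond orders. Bond orders are Wiberg bond orders in the IAO basis and charges are IAO charges, at B3LYP-D3(BJ)/def2-SVP. Inside the ring, the saddle point has C1-C7 with a bond order of 1.36 at the transition state, C9-C1 with a bond order of 1.32 and C7-C2 with a bond order of 1.36. The alkyne carbons show C5-C6 with a bond order of 2.35. Now the two new bonds. The bond order of C2-C6 at the transition state, 0.35, is larger than that of C9-C5, 0.29. C9-C5 has covered 30% of the way to its product bond order at the transition state, and C2-C6 has covered 36% of the way to its product bond order. The forecast that C9-C5 would be the more advanced bond does not hold: C2-C6 is ahead. The two forming bonds have made 33% of their change in bond order on average. The blind forecast that the transition state would be central does not hold: the saddle point is early.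

I follow the charge next. Partner A has given up 0.06 e of charge at the transition state, and partner B has taken up 0.06 e of charge at the transition state. For the frontier orbitals, the gap from the HOMO of partner A to the LUMO of partner B at B3LYP-D3(BJ)/def2-SVP, 6.4 eV, is smaller than the gap from the HOMO of partner B to the LUMO of partner A at B3LYP-D3(BJ)/def2-SVP, 6.7 eV.

Now I climb to the energy. Barriers are counted from the separated molecules; unless something else is named they are given in electronic energy, in the gas phase, at ωB97M-V/def2-TZVP//B3LYP-D3(BJ)/def2-SVP. I split the saddle point into its parts. The 21.7 kcal/mol of electronic energy to distort partner A, the 15.1 kcal/mol of electronic energy to distort partner B and the electronic interaction energy of -18.0 kcal/mol between them add up to the barrier of 18.8 kcal/mol in electronic energy above the separated molecules at B3LYP-D3(BJ)/def2-SVP in the gas phase. Over the whole step I find a reaction energy in electronic energy between the separate, relaxed molecules of the two sides at ωB97M-V/def2-TZVP//B3LYP-D3(BJ)/def2-SVP in the gas phase that comes to -39.7 kcal/mol. Last comes the height itself, method by method. The barrier in electronic energy above the separated molecules in the gas phase, always with the saddle point and the minima on both sides as optimised at B3LYP-D3(BJ)/def2-SVP, comes to 18.8 kcal/mol at B3LYP-D3(BJ)/def2-SVP, 28.2 kcal/mol at B3LYP/6-31G(d), 24.3 kcal/mol at M06-2X/def2-TZVP, 26.4 kcal/mol at ωB97X-D/def2-TZVP and 23.4 kcal/mol at ωB97M-V/def2-TZVP. The blind forecast of 22.0 kcal/mol for the barrier in electronic energy above the separated molecules at ωB97M-V/def2-TZVP//B3LYP-D3(BJ)/def2-SVP in the gas phase lies 1.4 kcal/mol under the calculated value and counts as a hit.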